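One bond has to be made in `CC/[C:9](=[N:5]\C)[C:8](C)=[N+:7]=[N-:4]>>CC[c:9]1[n:5](C)[n:4][n:7][c:8]1C`: N5-N4, between the imine nitrogen N5, which carries a methyl group, and the terminal diazo nitrogen N4. The drawing marks no bond as breaking.

What else changes in the drawing? C9 carries an ethyl group, C8 a methyl group, and N7 stands between C8 and N4. Going round from N5 through N4, N7, C8 and C9 leads back to N5. The product carries a ring of five atoms. In its drawn form, C9-C8 gains double-bond character, and N5-C9 and N7-C8 each drop to a single bond. The formal charges on N7 and N4 in the reactant are gone from the product as drawn. The step drawn here, read from left to right, is a ring closure of an alpha-diazoimine to a 1,2,3-triazole.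

How high is the climb to the saddle point on the way to that ring? Throughout, energies are given in electronic energy at ωB97M-V/def2-TZVP//B3LYP-D3(BJ)/def2-SVP in the gas phase, unless something else is named, and a barrier is counted from the reactant at its lowest located minimum. The climb comes out as an 8.3 kcal/mol barrier in electronic energy above the reactant at its lowest located minimum at ωB97M-V/def2-TZVP//B3LYP-D3(BJ)/def2-SVP in the gas phase.

From where is that climb counted, and what happens when the count begins elsewhere? The reactant at its lowest located minimum is one zero. The minimum at the reactant end of the path is a starting point of its own. From that minimum, the same saddle point lies behind a 6.9 kcal/mol barrier in electronic energy above the minimum at the reactant end of the path at ωB97M-V/def2-TZVP//B3LYP-D3(BJ)/def2-SVP in the gas phase.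

What do other levels make of the same geometries? On the geometries optimised at B3LYP-D3(BJ)/def2-SVP, the saddle point's and those of the minima on both sides, the barrier in electronic energy above the reactant at its lowest located minimum in the gas phase comes to 7.7 kcal/mol at B3LYP-D3(BJ)/def2-SVP, 7.5 kcal/mol at B3LYP-D3(BJ)/6-31G(d), 8.2 kcal/mol at ωB97X-D/6-311+G(d,p) and 8.3 kcal/mol at ωB97M-V/def2-TZVP. Each of the other levels can be set against the one that produced the geometries. In the first of these comparisons, going from B3LYP-D3(BJ)/def2-SVP to B3LYP-D3(BJ)/6-31G(d)//B3LYP-D3(BJ)/def2-SVP, in electronic energy in the gas phase, moves the barrier, counted from the reactant at its lowest located minimum, by 0.2 kcal/mol, which counts as about the same. In the second, going from B3LYP-D3(BJ)/def2-SVP to ωB97X-D/6-311+G(d,p)//B3LYP-D3(BJ)/def2-SVP, in electronic energy in the gas phase, moves the barrier, counted from the reactant at its lowest located minimum, by 0.6 kcal/mol, which counts as about the same.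

Where does the step lead? The step shows a reaction energy of -28.7 kcal/mol in electronic energy between the minima at the two ends of the path at B3LYP-D3(BJ)/def2-SVP in the gas phase. The path has a reaction energy of -32.4 kcal/mol in electronic energy between the minima at the two ends of the path at ωB97M-V/def2-TZVP//B3LYP-D3(BJ)/def2-SVP in the gas phase.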